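The question is this: for the step `C=[CH:7][CH3:6].N/[CH:5]=[N:3]/O>>C=[C:7]=[CH2:6].N[CH2:5][NH:3]O`, how far apart are the barriers from two kinds of calculation, where does that gap stand among the steps of its class, and what allowance carries over to a next step? As drawn, an amino group and one hydrogen sit on C5 of `N/[CH:5]=[N:3]/O`, and a hydroxyl group sits on N3, at the other end of the C5-N3 double bond. In propene, `C=[CH:7][CH3:6]`, C7 is the central carbon, bearing H7 and a double bond to the terminal methylene group, and C6 is the methyl carbon, bearing H6. A class here gathers steps in which the same bonds change; in this step a carbon-hydrogen bond forms, a hydrogen-nitrogen bond forms, two carbon-hydrogen bonds break, a carbon-carbon single bond becomes a double bond and a carbon-nitrogen double bond becomes a single bond; its fellow members are steps that start from two molecules, from a public data set, recomputed here. The class takes in which changing bonds share an atom and leaves out all else in a structure; in size the members go up to 9 non-hydrogen atoms. Propene gives up one hydrogen from each of two neighbouring carbons, and its partner takes one on each atom of its double bond. The C7-H7 bond breaks and H7 passes to C5, where the H7-C5 bond forms. The C6-H6 bond breaks and H6 passes to N3, where the H6-N3 bond forms. C6-C7 rises to a double bond, and C5-N3 drops to a single bond. At the saddle point the reacting atoms form a ring of six atoms. The products are allene, `C=[C:7]=[CH2:6]`, with C7 now double-bonded to two carbons, and `N[CH2:5][NH:3]O`, whose C5 now bears two hydrogens as well as the amino group and whose N3 bears the former H6 as well as the hydroxyl group. Barriers from the separated molecules, in electronic energy, in the gas phase, on geometries optimised at B3LYP-D3(BJ)/def2-SVP. From B3LYP/def2-SVP to B3LYP-D3(BJ)/def2-SVP this step's barrier goes from 67.8 kcal/mol to 62.6 kcal/mol: by -5.2 kcal/mol. Its class, 54 steps computed alike, has a median of -5.8 kcal/mol for that change, with eight of ten from -6.6 kcal/mol to -4.8 kcal/mol: this step lies inside that span. What carries over to a next step computed alike is the barrier at B3LYP/def2-SVP plus the class's median, with an allowance of 1.0 kcal/mol, as an estimate of the barrier at B3LYP-D3(BJ)/def2-SVP: it held in eight of ten or more of these steps. This step itself: 67.8 kcal/mol at B3LYP/def2-SVP against 62.6 kcal/mol at B3LYP-D3(BJ)/def2-SVP, 5.2 kcal/mol apart; with the median added 62.0 kcal/mol, 0.6 kcal/mol apart: within the allowance. This step belongs to the 54 steps counted.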